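What does it take to join these two ketenes into one ring, `O=[C:5]=[CH2:2].C[C:9](C)=[C:7]=O>>C[C:9]1(C)[C:5](=O)[CH2:2][C:7]1=O`, and how high is the barrier of that step?

Two bonds have to be made, C2-C7 and C5-C9, while C2-C5 drops to a single bond, as does C9-C7.

As drawn, from left to right, this step is a [2+2] cycloaddition of two ketenes to a cyclobutane-1,3-dione.

One molecule is the unsubstituted ketene: C2 is a methylene end with two hydrogens, and its neighbour C5 carries the oxygen. The other is dimethylketene: C9 bears two methyl groups, and its neighbour C7 carries the oxygen. The product holds a new four-membered carbon ring. In it, C5 and C7 are ketone carbons, and C2 and C9 stand between them.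

Gas phase, electronic energies, barriers from the separated molecules; the geometries come from B3LYP-D3(BJ)/def2-SVP. Between M06-2X/def2-TZVP and ωB97M-V/def2-TZVP this step's barrier moves by -0.2 kcal/mol: from 22.9 kcal/mol to 22.7 kcal/mol. The class's own record, 50 steps computed alike: a median move of -0.5 kcal/mol, eight of ten from -1.4 kcal/mol to +0.1 kcal/mol: this step lies inside that span. In the median the class hardly moves, by -0.5 kcal/mol: what matters is the allowance; take the barrier at M06-2X/def2-TZVP of a next step computed alike and add the median of its class; the barrier at ωB97M-V/def2-TZVP should lie within 0.9 kcal/mol of that: in the class itself that held for eight of ten or more of the steps. If nothing is added, this step's barrier at M06-2X/def2-TZVP is 0.2 kcal/mol off the one at ωB97M-V/def2-TZVP; with the median added the sum reads 22.4 kcal/mol and misses by 0.3 kcal/mol: within the allowance; on this step the median added makes the miss larger, not smaller. This step is one of the 50 steps counted.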